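`Fc1c(F)c(F)c([C:11]2=[CH:5][C@@H:8]3[CH:2]=[CH:9][C@H:1]2[CH2:3][CH2:6]3)c(F)c1F`

The pentafluorophenyl group sits on C11, directly next to the bridgehead carbon C1, in the step `Fc1c(F)c(F)c([C:11]2=[CH:5][C@@H:8]3[CH:2]=[CH:9][C@H:1]2[CH2:3][CH2:6]3)c(F)c1F>>Fc1c(F)c(F)c(-[c:11]2[cH:5][cH:8][cH:2][cH:9][cH:1]2)c(F)c1F.[CH2:3]=[CH2:6]`. As drawn, from left to right, this step is a retro-Diels-Alder loss of an alkene from a bicyclooctadiene to an arene. C1 and C8 are the two bridgeheads of the reactant, each bearing one hydrogen, and three bridges of two carbons join them. One bridge is the C5-C11 double bond, with C11 attached to C1 and carrying the aryl group, while C5 is attached to C8 and bears a hydrogen. A second bridge is the C9-C2 double bond, with C9 on C1, C2 on C8 and one hydrogen on each. The third bridge is saturated: the methylene carbons C3 and C6 are joined by the single bond C3-C6, with C3 on C1 and C6 on C8. The two bonds that hold this bridge to the bridgeheads, C1-C3 and C8-C6, break in the step. C3-C6 rises to a double bond, and the bridge leaves as ethene, `C=C`. The six carbons C1, C9, C2, C8, C5 and C11 now form a benzene ring: C8-C5, C8-C2, C11-C1 and C1-C9 gain double-bond character, and the product `Fc1c(F)c(F)c(-[c:11]2[cH:5][cH:8][cH:2][cH:9][cH:1]2)c(F)c1F` bears the pentafluorophenyl group at C11 and one hydrogen at each of the other five ring carbons. Both barriers are electronic energies in the gas phase, counted from the reactant at its lowest located minimum, on geometries from B3LYP-D3(BJ)/def2-SVP. From M06-2X/def2-TZVP to ωB97M-V/def2-TZVP this step's barrier goes from 32.8 kcal/mol to 35.5 kcal/mol: by +2.7 kcal/mol. Among the 124 steps of its class computed alike the median move is +3.2 kcal/mol; between +2.9 kcal/mol and +3.5 kcal/mol lie eight of ten: this step lies under the lower end of that span. For a next step of this class computed alike, add the class's median to its barrier at M06-2X/def2-TZVP and allow 0.3 kcal/mol either way for the barrier at ωB97M-V/def2-TZVP: it held in eight of ten or more of these steps. 2.7 kcal/mol is this step's miss with nothing added, 0.5 kcal/mol its miss with the median added (32.8 kcal/mol gives 36.0 kcal/mol, against 35.5 kcal/mol at ωB97M-V/def2-TZVP); the second is outside the allowance. This step belongs to the 124 steps counted.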